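In `C/[CH:4]=[CH:3]\[CH2:1][O:9]/[CH:2]=[CH:5]/c1ccoc1` the ether oxygen O9 links an allyl part and a vinyl part. C4 carries a methyl group and is doubly bonded to C3, which is joined to the methylene carbon C1. On the other side of O9, C2 is doubly bonded to C5, and C5 bears a furyl ring.

Which bonds must change to reach `C[C@H:4]([CH:3]=[CH2:1])[C@@H:5](c1ccoc1)[CH:2]=[O:9]`? C5-C4 forms and O9-C1 breaks. C2-O9 rises to a double bond, the aldehyde carbonyl, and C1-C3 rises to a double bond. C5-C2 drops to a single bond, and C3-C4 drops to a single bond. At the transition state the reacting atoms form a ring of six atoms, a chair.

How high would one put the climb from the structures alone? The forecaster reasoned that the methyl group on the cis double bond should take a pseudo-axial place in the chair and push the barrier up. It reasoned that the furyl ring's conjugation with the vinyl double bond should steady the reactant and would be given up at C5. The forecaster thought that the ring could partly make up for this at the transition state. For the reaction energy, the forecaster expected the new carbonyl to carry the step down in energy. It thought that the lost conjugation and the terminal alkene of the product should take away some of that drive.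

For what comes next, energies are given in electronic energy at ωB97M-V/def2-TZVP//B3LYP-D3(BJ)/def2-SVP in the gas phase, unless something else is named, and a barrier is counted from the reactant at its lowest located minimum. The saddle point stands at a barrier of 31.7 kcal/mol in electronic energy above the reactant at its lowest located minimum at ωB97M-V/def2-TZVP//B3LYP-D3(BJ)/def2-SVP in the gas phase. On the height of the climb, the blind forecast of 29.0 kcal/mol for the barrier in electronic energy above the reactant at its lowest located minimum at ωB97M-V/def2-TZVP//B3LYP-D3(BJ)/def2-SVP in the gas phase lies 2.7 kcal/mol under the calculated value. The blind forecast of -14.0 kcal/mol for the reaction energy in electronic energy between the separate, relaxed molecules of the two sides at ωB97M-V/def2-TZVP//B3LYP-D3(BJ)/def2-SVP in the gas phase lies 0.9 kcal/mol over the calculated value and counts as a hit.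

What does the kind of energy do to this number? With the vibrations at rest counted in, going from electronic energy to electronic energy with zero-point energy at B3LYP-D3(BJ)/def2-SVP in the gas phase lowers the barrier, counted from the reactant at its lowest located minimum, by 1.6 kcal/mol. The enthalpy of activation is the difference in heat content between the saddle point and the reactant, thermal energy included. The calculation finds that going from electronic energy to enthalpy at B3LYP-D3(BJ)/def2-SVP in the gas phase lowers the barrier, counted from the reactant at its lowest located minimum, by 2.0 kcal/mol. With the entropy term added, the same saddle point has a barrier of 31.8 kcal/mol in free energy (harmonic, 1 atm) above the reactant at its lowest located minimum at ωB97M-V/def2-TZVP//B3LYP-D3(BJ)/def2-SVP in the gas phase. Treating the low modes otherwise yields a barrier of 31.1 kcal/mol in free energy (low modes after Grimme, 1 atm) above the reactant at its lowest located minimum at ωB97M-V/def2-TZVP//B3LYP-D3(BJ)/def2-SVP in the gas phase.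

What do other levels make of the same geometries? Side by side, with the saddle point and the minima on both sides kept as optimised at B3LYP-D3(BJ)/def2-SVP, the barrier in electronic energy above the reactant at its lowest located minimum in the gas phase comes to 25.3 kcal/mol at B3LYP-D3(BJ)/def2-SVP, 31.4 kcal/mol at M06-2X/6-311+G(d,p), 32.8 kcal/mol at ωB97X-D/def2-SVP, 31.8 kcal/mol at ωB97X-D/def2-TZVP and 31.7 kcal/mol at ωB97M-V/def2-TZVP.

What does a surrounding medium add? For the polar medium, going from the gas phase to the SMD (solvation model based on density) continuum model of acetonitrile at B3LYP-D3(BJ)/def2-SVP, in electronic energy, moves the barrier, counted from the reactant at its lowest located minimum, by 0.2 kcal/mol, which counts as about the same. For the other one, going from the gas phase to the SMD (solvation model based on density) continuum model of toluene at B3LYP-D3(BJ)/def2-SVP, in electronic energy, moves the barrier, counted from the reactant at its lowest located minimum, by 0.0 kcal/mol, which counts as about the same.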